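The question: what barrier does each orientation have when `CCN=[N+]=[N-]` and `C#Cc1ccc(Br)cc1` combine, and how do the two transition states compare?

In the labelled azide, `CC[N:3]=[N+:4]=[N-:6]`, the ethyl group sits on N3. N4 stands in the middle of the chain with a formal positive charge, and N6 is the terminal nitrogen, which bears no group and has a formal negative charge as drawn. In the labelled alkyne, `Brc1ccc([C:2]#[CH:8])cc1`, C2 and C8 are joined by the triple bond. C2 carries the bromophenyl group and C8 carries a hydrogen. The bromine stands on the ring carbon opposite the one bonded to C2. Call C2 the substituted carbon, N3 the substituted nitrogen and N6 the terminal nitrogen.

Two orientations are open. One is the substituted carbon at terminal nitrogen path, drawn `CC[N:3]=[N+:4]=[N-:6].Brc1ccc([C:2]#[CH:8])cc1>>CC[n:3]1[n:4][n:6][c:2](-c2ccc(Br)cc2)[cH:8]1`. There N3-C8 and N6-C2 form, C8 stands between N3 and C2 in the ring, and the ethyl and bromophenyl groups sit on atoms that are not bonded to each other. The other is the substituted carbon at substituted nitrogen path, drawn `CC[N:3]=[N+:4]=[N-:6].Brc1ccc([C:2]#[CH:8])cc1>>CC[n:3]1[n:4][n:6][cH:8][c:2]1-c1ccc(Br)cc1`. There N3-C2 and N6-C8 form, and the two groups stand on neighbouring ring atoms. Each path makes two new bonds and closes a five-membered ring.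

The forecaster reasoned that the ethyl and bromophenyl groups would repel each other on the substituted carbon at substituted nitrogen path. The forecaster mistook N6 for the nucleophilic end, which in an azide is the substituted nitrogen, and argued that C8 would be the electrophilic carbon of the alkyne and that pairing it with N6 would give that same path a small electronic advantage. The forecaster judged that the bromine would be too remote to tip this balance. The forecaster expected that the two influences would nearly cancel and that the two barriers would be about the same.

Here the level is ωB97M-V/def2-TZVP//B3LYP-D3(BJ)/def2-SVP in the gas phase, energies are told in electronic energy and a barrier is measured from the separated molecules, save where something else is named. The blind forecast that the two barriers would come out about the same does not hold: the barrier in electronic energy above the separated molecules at ωB97M-V/def2-TZVP//B3LYP-D3(BJ)/def2-SVP in the gas phase on the substituted carbon at substituted nitrogen path, 18.2 kcal/mol, is lower than that on the substituted carbon at terminal nitrogen path, 19.8 kcal/mol. On the size of the gap, the blind forecast of 0.6 kcal/mol for the gap between the two barriers in electronic energy above the separated molecules at ωB97M-V/def2-TZVP//B3LYP-D3(BJ)/def2-SVP in the gas phase came out 1.0 kcal/mol too small.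

The two transition states come next. Bond orders are Wiberg bond orders in the IAO basis, at B3LYP-D3(BJ)/def2-SVP. At the transition state the reacting atoms form a ring of five atoms on both paths. N3-C8 stands at 23% of its change in bond order at the transition state of the substituted carbon at terminal nitrogen path, and N6-C2 stands at 20% of its change in bond order. At the transition state of the substituted carbon at terminal nitrogen path, N3-C8 and N6-C2 are about equally far along. At the rival saddle point, N3-C2 stands at 20% of its change in bond order at the transition state of the substituted carbon at substituted nitrogen path, and N6-C8 stands at 24% of its change in bond order. N6-C8 and N3-C2 are about equally far along at the transition state of the substituted carbon at substituted nitrogen path. Where do these structures stand along the reaction? The transition state is early in both paths. Across the pair, the two paths are about the same in the mean share of their change in bond order that the two forming bonds have made and the synchronicity, all at the transition state.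

Now the verdict on the two barriers. The barrier in electronic energy above the separated molecules at ωB97M-V/def2-TZVP//B3LYP-D3(BJ)/def2-SVP in the gas phase of the substituted carbon at substituted nitrogen path lies 1.6 kcal/mol below that of the substituted carbon at terminal nitrogen path. The substituted carbon at substituted nitrogen path is favoured over the substituted carbon at terminal nitrogen path, of the paths computed.

The two products remain to be compared. For the two ring closures, the reaction energy in electronic energy between the separate, relaxed molecules of the two sides at ωB97M-V/def2-TZVP//B3LYP-D3(BJ)/def2-SVP in the gas phase on the substituted carbon at terminal nitrogen path, -76.3 kcal/mol, is lower than that on the substituted carbon at substituted nitrogen path, -74.3 kcal/mol.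

How far does the gap hang on the level? The barrier in electronic energy above the separated molecules at B3LYP-D3(BJ)/def2-SVP in the gas phase on the substituted carbon at terminal nitrogen path, 14.4 kcal/mol, is higher than that on the substituted carbon at substituted nitrogen path, 12.6 kcal/mol.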